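`N[C:2](O)=[O:3].C=[CH2:1]`

The bonds to be made and broken, C2-C1 and O3-H1 on the one hand and C1-H1 on the other, can all be read from the reaction as drawn: `N[C:2](O)=[O:3].C=[CH2:1]>>C=[CH:1][C:2](N)(O)[OH:3]`. What is called its class here: steps of two public data sets, computed anew, whose bonds form, break and change in order between the same elements and in the same pattern as this one's.

One reactant is carbamic acid. Its central carbon, C2, carries an amino group, a hydroxyl group and the carbonyl oxygen O3, which is joined to C2 by a double bond. The partner is ethene, two carbons joined by a double bond. One of these carbons is C1, which bears two hydrogens, one of them named H1; the other carbon is a methylene end with no label. Both reactants are neutral as drawn, and neither contains a ring.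

Four bonds change between these named atoms. C2-C1 forms, and this new carbon-carbon bond joins the two molecules. C1-H1 breaks. O3-H1 forms on the oxygen of the carbonyl group. C2-O3 drops to a single bond. At the saddle point the reacting atoms C1, C2, O3 and H1 form a ring of four atoms. The amino group and the hydroxyl group of the acid have no part in these changes as drawn. The same is true of the carbon-carbon double bond of ethene, which is still present in the product between C1 and the methylene end.

In the product, C2 bears a vinyl group through its new bond to C1, alongside the amino group and two hydroxyl groups, and O3 bears the former H1. C1 keeps one unnamed hydrogen.

Gas phase, electronic energies, barriers from the separated molecules; the geometries come from B3LYP-D3(BJ)/def2-SVP. This step's barrier is 77.6 kcal/mol at B3LYP/def2-SVP and 73.5 kcal/mol at B3LYP-D3(BJ)/def2-SVP: it moves by -4.1 kcal/mol. Its class, 89 steps computed alike, has a median of -4.8 kcal/mol for that change, with eight of ten from -6.6 kcal/mol to -3.8 kcal/mol: this step lies inside that span. Add the class's median to a barrier at B3LYP/def2-SVP: in eight of ten or more of these steps the sum lay within 1.8 kcal/mol of the barrier at B3LYP-D3(BJ)/def2-SVP; on a next step of the class allow for as much. On this step itself 77.6 kcal/mol with the median added gives 72.8 kcal/mol, 0.7 kcal/mol from the 73.5 kcal/mol at B3LYP-D3(BJ)/def2-SVP: within that allowance; taken as it is, the barrier at B3LYP/def2-SVP misses that at B3LYP-D3(BJ)/def2-SVP by 4.1 kcal/mol; this step is one of the 89 steps counted.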